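`C=[C:8]=[C:3](N)[N:2](C)[CH2:9]N`

The forecaster thought first of a shift of the aminomethyl carbon C9 from the nitrogen N2 to the allene carbon C8. The reactant is `C=C=C(N)N(C)CN` and the product is `C=C(CN)/C(N)=N/C`; with labels the step reads `C=[C:8]=[C:3](N)[N:2](C)[CH2:9]N>>C=[C:8](/[C:3](N)=[N:2]/C)[CH2:9]N`. As drawn, C9-N2 breaks and C9-C8 forms. C3 stands between N2 and C8, so the four reacting atoms C9, N2, C3 and C8 make a four-membered ring at the transition state. In the reactant C3 carries an amino group and N2, and N2 carries a methyl group and C9. In the product N2 keeps its methyl group and C9 is bonded to C8.

The forecaster reasoned that the amine on C9 could push electron density toward C9 as the bond to N2 stretches. It reasoned that C9 would take on iminium character while N2 would keep its electrons for the new double bond to C3. The forecaster pictured the rest of the molecule as a delocalized unit that would carry negative character on C8. A polarized four-membered arrangement was expected, in which C9 would stay in contact with both partners, since the forecaster judged a full separation into ions to be too costly in the gas phase. The forecaster thought that the product should be much more stable than the reactant with its cumulated double bonds. It reasoned further that bridging N2 and C8 across C3 would keep C9 at a distance from both atoms, and that this constraint should make the barrier high. The breaking bond was expected to be stretched and the forming bond to be long. The position of the transition state was guessed to be central.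

The geometry of the saddle point comes next. The calculation gives 2.47 Å for C9-N2 and 2.60 Å for C9-C8 at the transition state. For the electronic side a convention is needed: bond orders are Wiberg bond orders in the IAO basis and charges are IAO charges, at B3LYP-D3(BJ)/def2-SVP on the data set's geometries. The calculation gives a bond order of 0.20 for C9-N2 at the transition state and a bond order of 0.29 for C9-C8. On how far each has come: C9-N2 stands at 80% of its change in bond order, and C9-C8 stands at 28% of its change in bond order. On the two compared: C9-N2 is further along than C9-C8 at the transition state. On their average: the two forming and breaking bonds have made 54% of their change in bond order on average at the transition state. The two bonds of the ring that stay in place show a bond order of 1.16 for C3-C8 and a bond order of 1.56 for C3-N2. The charges that the calculation gives are -0.05 e on C9, -0.31 e on C8 and -0.38 e on N2.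

The question of height remains, and it needs a convention as well: barriers are counted from the reactant as the data set optimised it on its own; unless something else is named they are given in electronic energy, in the gas phase, at B3LYP-D3/TZVP. Bond orders and charges are ours, at B3LYP-D3(BJ)/def2-SVP on the geometries of the RGD1 data set; the energies are that set's own, at B3LYP-D3/TZVP; the set assigned the saddle point to this reaction with a trained classifier, and it reports no path followed from it at a DFT level. The data set lists this step in the opposite direction: the side told here as the reactant is the one that it lists as the product, and the barrier told here is counted from the data set's own energies of the saddle point and of that side. The calculation gives a 50.6 kcal/mol barrier in electronic energy at B3LYP-D3/TZVP in the gas phase (above the reactant as the data set optimised it on its own). Between the two sides the calculation gives a reaction energy in electronic energy at B3LYP-D3/TZVP in the gas phase (between the molecules of the two sides, each as the data set optimised it on its own) that comes to -29.5 kcal/mol. For the way back the calculation gives an 80.1 kcal/mol reverse barrier in electronic energy at B3LYP-D3/TZVP in the gas phase (above the product as the data set optimised it on its own).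

The verdicts can now be taken item by item. On the barrier: the blind forecast of 32.0 kcal/mol for the barrier in electronic energy at B3LYP-D3/TZVP in the gas phase (above the reactant as the data set optimised it on its own) lies 18.6 kcal/mol under the calculated value. On the breaking bond: the blind forecast of 2.00 Å for C9-N2 at the transition state is 0.47 Å shorter than the calculated value. On the forming bond: the forecast of 2.30 Å for C9-C8 is 0.30 Å shorter than the calculated value. On the position of the saddle point: the blind forecast that the transition state would be central holds: the saddle point is central.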